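`N#CC[C:5]#[N+:6][S-:9].C[C:7](C)=[CH:3]c1ncco1>>C[C:7]1(C)[C:5](CC#N)=[N:6][S:9][C@@H:3]1c1ncco1`

`FC(F)[C:5]#[N+:6][S-:9].C[C:7](C)=[CH:3]c1ncco1>>C[C:7]1(C)[C:5](C(F)F)=[N:6][S:9][C@@H:3]1c1ncco1`

The two reactions shown share their class: either one, taken from left to right as drawn, is a 1,3-dipolar cycloaddition of a nitrile sulfide to an alkene.

The cyanomethyl member and the difluoromethyl member, in that order above, take the same alkene on their left-hand sides. It carries two methyl groups on C7 and an oxazole ring on C3. Beside it stands a nitrile sulfide in each case, with the chain C5, N6, S9. In that chain C5 is triply bonded to N6, N6 bears a formal positive charge and S9 a formal negative charge. The right-hand side of each reaction is one molecule without formal charges, and it contains a five-membered ring of three carbons, one nitrogen and one sulfur. Two bonds form in both reactions, C5-C7 and S9-C3. C5-N6 drops to a double bond and C7-C3 drops to a single bond. No pair of atoms bonded on the left-hand side is parted on the right-hand side. The one group that is changed is the substituent on C5. The cyanomethyl member has a methylene carbon there that bears a cyano group; the difluoromethyl member has a carbon there that bears two fluorine atoms and a hydrogen. On both sides of each reaction this group stands directly on C5, an atom whose bonds change, and on the right-hand side C5 is a ring atom.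

For both members the reaction energy is taken between the separate, relaxed molecules of the two sides, right-hand side less left-hand side; the same structures, those optimised in the gas phase, are used in both media; the four reaction energies are electronic energies, computed at B3LYP-D3(BJ)/def2-SVP; a difference of 1.0 kcal/mol or less is too close to call; above that, the lower reaction energy is the more negative or less positive one.

The cyanomethyl member has a reaction energy of -43.9 kcal/mol in the gas phase, the difluoromethyl member one of -46.5 kcal/mol: the difluoromethyl member is lower in reaction energy by 2.6 kcal/mol.

Taken in a conductor-like polarizable continuum model of toluene, the reaction energy is -42.4 kcal/mol in the cyanomethyl member's case and -45.9 kcal/mol in the difluoromethyl member's, so that the difluoromethyl member lies 3.5 kcal/mol lower.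

The difference, the difluoromethyl member's reaction energy less the cyanomethyl member's, is itself a reaction energy: that of a formal exchange, the difluoromethyl member's reaction run forwards and the cyanomethyl member's run backwards.

The cyanomethyl member's reaction energy shifts by +1.5 kcal/mol between the gas phase and the conductor-like model of toluene; the difluoromethyl member's shifts by +0.6 kcal/mol; the difference between the two changes by 0.9 kcal/mol, from -2.6 kcal/mol to -3.5 kcal/mol.

In this class, where 1,131 pairs of 621 reactions are counted, a pair's difference changes by a median of 0.4 kcal/mol, against 1.4 kcal/mol for a reaction energy alone, both as sizes; in eight pairs out of ten the change is 0.8 kcal/mol or less; a lower member can be named in the gas phase in 879 pairs: in the conductor-like model of toluene the same member is lower in 854, the other in 1, and the call is too close in 24; this pair is part of that count.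

Given a further pair from this class, the difference in the gas phase is kept as the estimate in the conductor-like model of toluene, with 0.8 kcal/mol either way covering eight cases out of ten; in 854 of the 879 ranked pairs the lower member stays the same; for a single reaction energy the median shift is 1.4 kcal/mol, two times the difference's 0.4 kcal/mol or more; agreement between the two settings is counted; the accuracy of the continuum model is a separate matter.

This pair: a change of 0.9 kcal/mol in the difference, outside the 0.8 kcal/mol that covers eight pairs in ten; in the gas phase as in the conductor-like model of toluene, the lower reaction energy belongs to the difluoromethyl member.

How often such an estimate holds was counted on some computed cases of the class; for further cases it may hold less often.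

The gas-phase reaction energies are better taken from ωB97M-V/def2-TZVP, which on the same geometries gives -54.2 kcal/mol for the cyanomethyl member and -56.3 kcal/mol for the difluoromethyl member.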